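Bonds to make and break in `CC(C)(c1cc(F)cc(F)c1)[CH:8]=[O+:6][BH3-:3]>>CC(C)(c1cc(F)cc(F)c1)[CH2:8][O:6][BH2:3]`: H3-C8 forms, B3-H3 breaks. That is one bond of each kind, and in the same step C8-O6 drops to a single bond.

Left side first. C8 is an aldehyde carbon, carrying one hydrogen and a quaternary carbon, and the oxygen O6 on it also holds the boron B3. B3 carries three hydrogens, H3 among them, and with O6 that makes four bonds at boron. The drawing puts a plus on O6 and a minus on B3, so the species is neutral overall.

Right side. C8 now has four single bonds, two of them to hydrogen, and H3 is the new one. O6 has two single bonds, one to C8 and one to B3. B3 keeps two hydrogens and O6, three bonds in all. The formal charges are gone. B3-O6 is drawn single on both sides, so the drawing alone says nothing about that bond.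

The route for H3: B3 is bonded to O6 and O6 to C8, so C8 stands two bonds from B3. No second molecule appears on either side of the arrow. H3 sits on B3 at the left and on C8 at the right.

Everything else stays as drawn. The quaternary carbon keeps its two methyl groups and its benzene ring, and the ring keeps two fluorines, each meta to the quaternary carbon.

Note to self, a quick check on the hydrogens: three on boron and one on C8 at the left, two and two at the right.

So the question left for these two structures: how high is the saddle point between them?

Energies are electronic, at B3LYP-D3(BJ)/def2-SVP; the barrier is counted from the minimum at the reactant end of the path; each number in a solvent rests on single points at the gas-phase geometries and is set against the gas phase; 0.5 kcal/mol or less counts as about the same.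

The calculation gives a barrier of 14.9 kcal/mol in the gas phase.

With the conductor-like model, acetonitrile raises the barrier by 3.5 kcal/mol; toluene raises it by 1.9 kcal/mol.

With SMD, acetonitrile raises the barrier by 4.1 kcal/mol; toluene raises it by 1.8 kcal/mol.

The two continuum models part most for acetonitrile: SMD gives a barrier 0.6 kcal/mol higher than the conductor-like model.

The charges are IAO charges.

The named atoms are the boron B3, the oxygen O6, the aldehyde carbon C8 and the hydrogen H3 on B3, and at them H3-C8 forms, B3-H3 breaks and C8-O6 drops to a single bond, while B3-O6 is drawn single on both sides.

Signs aside, the named atoms bear 0.15 e more charge at the transition state than at the reactant end of the path.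

Take 100 steps computed alike whose named atoms bear over 0.10 e more charge, signs aside, at the transition state: acetonitrile in the conductor-like model lowers the barrier in 62 of them, leaves it about the same in 21 and raises it in 17; this step is among the 17 with the higher barrier; in SMD acetonitrile raises this step's barrier.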